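What do the drawn structures alone tell us? The hydrazinyl member is `C[CH:2](C)[CH2:8][C:4](=O)NN`, the vinyl member `C=C[C:4](=O)[CH2:8][CH:2](C)C`. In both, C2 carries two methyl groups and the hydrogen H2, C8 is a methylene group between C2 and C4, and C4 is a carbonyl carbon. Set the reactant beside the products: C4-H2 forms, C2-H2 breaks, C8-C4 breaks, and C2-C8 rises to a double bond. The four reacting atoms make a ring of four at the saddle point. The products are `C=C(C)C` in both members, with `NNC=O` in one and `C=CC=O` in the other.

Where does the one change sit? Directly on C4, an atom that receives a hydrogen and gives up a carbon. The isobutene side is untouched.

What would one make of this without numbers? The forecaster reasoned that the nitrogen lone pair of the hydrazinyl group delocalises into the carbonyl group, and that C4 would then be poorly disposed to accept H2. It thought that this delocalisation should be partly given up at the saddle point. The forecaster judged the vinyl group a weaker donor, and it expected C4 to remain electrophilic there. From this it expected the vinyl member to have the lower barrier, with a moderate gap between the two.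

What has to be fixed before any energy is quoted? The convention: what follows is electronic energy at B3LYP-D3/TZVP in the gas phase wherever nothing else is named, with each barrier counted from the reactant as the data set optimised it on its own. The energies are the RGD1 data set's own, at B3LYP-D3/TZVP; the set assigned each saddle point to its reaction with a trained classifier and reports no path followed from any of them at a DFT level; bond orders and charges are ours, at B3LYP-D3(BJ)/def2-SVP on the data set's geometries.

On which member has which barrier: the blind forecast that the vinyl member would have the lower barrier holds: the barrier in electronic energy at B3LYP-D3/TZVP in the gas phase (above the reactant as the data set optimised it on its own) for the vinyl member, 72.5 kcal/mol, is lower than that for the hydrazinyl member, 93.4 kcal/mol. From one member to the other, the calculation gives that the barrier in electronic energy at B3LYP-D3/TZVP in the gas phase (above the reactant as the data set optimised it on its own) of the hydrazinyl member lies 20.9 kcal/mol above that of the vinyl member. On the size of the gap: the blind forecast of 4.0 kcal/mol for the gap by which the vinyl member would lie below the other, both barriers taken in electronic energy at B3LYP-D3/TZVP in the gas phase (above the reactant as the data set optimised it on its own), came out 16.9 kcal/mol too small.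

Does the energy of the whole step differ as well? By the calculation, the reaction energy in electronic energy at B3LYP-D3/TZVP in the gas phase (between the molecules of the two sides, each as the data set optimised it on its own) for the vinyl member, 23.7 kcal/mol, is lower than that for the hydrazinyl member, 24.8 kcal/mol.

What do the two saddle points look like? A definition is needed beforehand: by bond order is meant the Wiberg bond order in the IAO basis, at B3LYP-D3(BJ)/def2-SVP on the data set's geometries. The group stands on C4. The bonds to ask about next are those of C4. For the hydrazinyl member, at the transition state of the hydrazinyl member, C4-H2 is further along than C8-C4, and at the transition state of the hydrazinyl member, C8-C4 is less advanced than C2-H2. For the vinyl member, C4-H2 is further along than C8-C4 at the transition state of the vinyl member, and at the transition state of the vinyl member, C2-H2 is further along than C8-C4.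

How is H2 placed between its two carbons? The calculation finds that C4-H2 at the transition state of the hydrazinyl member, 1.24 Å, is shorter than C2-H2, 1.68 Å. In the other case, C2-H2 at the transition state of the vinyl member, 1.70 Å, is longer than C4-H2, 1.23 Å. On the position of the saddle point between the two sides: the transition state is central in both members.

And with the two saddle points side by side, the calculation gives that the two members are about the same in the C4-H2 distance, the C2-H2 distance, the C8-C4 distance, the share of its change in bond order that C4-H2 has made, the share of its change in bond order that C2-H2 has made and the share of its change in bond order that C8-C4 has made, all at the transition state.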